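`CC/[CH:5]=[N+:4](\C)[CH2-:3].CO[C:2](C)=[CH2:6]`

What does exchanging the ethyl group on C5 for an acetyl group do to the reaction `CC/[CH:5]=[N+:4](\C)[CH2-:3].CO[C:2](C)=[CH2:6]>>CC[C@H:5]1[N:4](C)[CH2:3][C@:2](C)(OC)[CH2:6]1`?

Two bonds have to form, C5-C6 and C3-C2, and C6-C2 and N4-C5 each drop to a single bond. The product ring holds five atoms: C5, N4, C3, C2 and C6. The alkene `C=C(C)OC` serves in both members. The ethyl member starts from `[CH2-:3]/[N+:4](C)=[CH:5]/CC`, the acetyl member from `[CH2-:3]/[N+:4](C)=[CH:5]/C(C)=O`. The varied group stands on C5, an atom that gains a bond, while C3, at the other end of the dipole, carries two hydrogens.

Three questions are open. How high is the barrier in each member? What happens to the distance C5-C6, the new bond on the atom with the group? What happens at C3-C2, the new bond at the other end?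

Unless something else is named, barriers are counted from the separated molecules and given in electronic energy, in the gas phase, at ωB97M-V/def2-TZVP//B3LYP-D3(BJ)/def2-SVP. In the calculation, from the acetyl member to the ethyl member the barrier in electronic energy above the separated molecules at ωB97M-V/def2-TZVP//B3LYP-D3(BJ)/def2-SVP in the gas phase goes down by 8.2 kcal/mol, from 12.0 kcal/mol to 3.8 kcal/mol.

The look at the transition states starts at C5, where the group stands. C5-C6 at the transition state of the ethyl member, 2.45 Å, is longer than that bond at the transition state of the acetyl member, 2.38 Å. Bond orders are Wiberg bond orders in the IAO basis, at B3LYP-D3(BJ)/def2-SVP. How far has this bond come in each member? The share of its change in bond order that C5-C6 has made at the transition state of the acetyl member, 31%, and that at the transition state of the ethyl member, 26%, are about the same.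

The next bond to ask about is C3-C2, across N4 from C5. C3-C2 at the transition state of the acetyl member, 2.19 Å, is shorter than that bond at the transition state of the ethyl member, 2.43 Å. What share of its change in bond order has it made? The share of its change in bond order that C3-C2 has made at the transition state of the ethyl member, 27%, is smaller than that at the transition state of the acetyl member, 39%.

How do the two new bonds stand within each member? For the ethyl member, C5-C6 at the transition state of the ethyl member, 2.45 Å, and C3-C2, 2.43 Å, are about the same, and C3-C2 and C5-C6 are about equally far along at the transition state of the ethyl member. For the acetyl member, C5-C6 at the transition state of the acetyl member, 2.38 Å, is longer than C3-C2, 2.19 Å. As for the place on the path, the transition state is early in both members.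

Where does the step end? The products are `CC[C@@H]1C[C@@](C)(OC)CN1C` and `CO[C@@]1(C)C[C@H](C(C)=O)N(C)C1`. For these two, the reaction energy in electronic energy between the separate, relaxed molecules of the two sides at ωB97M-V/def2-TZVP//B3LYP-D3(BJ)/def2-SVP in the gas phase for the acetyl member, -53.9 kcal/mol, is higher than that for the ethyl member, -72.7 kcal/mol. At the level of the geometries, the calculation has a second pair of barriers: the barrier in electronic energy above the separated molecules at B3LYP-D3(BJ)/def2-SVP in the gas phase for the acetyl member, 8.3 kcal/mol, is higher than that for the ethyl member, 0.7 kcal/mol.

Does the C5-C6 distance at the transition state go along with the barrier in this pair?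

In this pair the lower barrier in electronic energy above the separated molecules at ωB97M-V/def2-TZVP//B3LYP-D3(BJ)/def2-SVP in the gas phase goes with the longer C5-C6 distance at the transition state.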